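What the forecaster could see: the structures, the bonds that change, the level, the medium and what was asked. What it could not see: any number from the calculation. Start from the drawing: `C[CH:4]=[N+:2]=[N-:3].CS/[CH:6]=[CH:8]/C>>CS[C@@H:6]1[N:3]=[N:2][C@@H:4](C)[C@H:8]1C`. As drawn, from left to right, this step is a 1,3-dipolar cycloaddition of a diazo compound to an alkene. Partner A is `C[CH:4]=[N+:2]=[N-:3]`, which bears N2, N3 and C4, and partner B is `C/[CH:8]=[CH:6]/SC`, which bears C6 and C8.

N3 is the terminal nitrogen, N2 sits between it and C4, and C4 carries a methyl group. C6 carries the methylthio group and C8 carries a methyl group. Two bonds form, C4-C8 and N3-C6, and they close a five-membered ring of C4, N2, N3, C6 and C8. Partner A brings three ring atoms and partner B brings two. In the drawing C4-N2 drops to a single bond and C8-C6 drops to a single bond.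

The forecaster pictured partner A as the dipole and partner B as the dipolarophile. The forecaster reasoned that the methylthio group on C6 would push electron density into the double bond. That would make C8 the electron-rich end of the alkene, and it would leave C6 as the position that tolerates positive charge. It reasoned that C4 would accept electrons most readily (probably a mistake, as the carbon of a diazo compound is its nucleophilic end), so on that premise the strongest stabilising interaction should pair C4 with C8. It expected N3-C6 to stay noticeably longer than C4-C8. The forecaster reasoned that sulfur would tolerate a partial positive charge at C6, which would let the nitrogen end stay farther away.

For the climb, the forecaster judged both partners electron-rich and expected a mismatched pairing. It expected the disubstituted alkene to add some cost at both ends, and the methyl group on C4 should add a little more. The forecaster reasoned that bond formation would be moderately advanced at one end and only beginning at the other. It concluded that the transition state would be central.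

Now the calculation. Along the path the bonds change in one stage. How long are the two forming bonds at the saddle point? The optimised structure has a C4-C8 distance of 2.22 Å at the transition state. The forecast of 2.20 Å for C4-C8 came out 0.02 Å too short, which counts as a hit. The other forming bond has an N3-C6 distance of 2.35 Å. The forecast of 2.55 Å for N3-C6 came out 0.20 Å too long. The finished ring has a C4-C8 distance of 1.55 Å at the product end of the path and an N3-C6 distance of 1.49 Å.

How far have the bonds come at the saddle point? For that question, the bond orders are of Wiberg's kind, in the IAO basis and the charges are IAO charges, at B3LYP-D3(BJ)/def2-SVP. The forming bonds show a bond order of 0.36 for C4-C8 at the transition state and a bond order of 0.28 for N3-C6. Among the bonds already present, the transition state has a bond order of 1.27 for C4-N2, a bond order of 1.53 for C8-C6 and a bond order of 2.25 for N2-N3. C4-C8 stands at 37% of its change in bond order, and N3-C6 stands at 28% of its change in bond order. On average the two forming bonds stand at 32% of their change in bond order. As for the look of the transition state, the blind forecast that the transition state would be central does not hold: the transition state is early.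

Which way has charge gone between the partners? Partner A has given up 0.06 e of charge at the transition state, and partner B has taken up 0.06 e of charge at the transition state.

What does the step cost in energy, and which partner pays? For all energies here, the level is ωB97M-V/def2-TZVP//B3LYP-D3(BJ)/def2-SVP in the gas phase, the energies are given in electronic energy and a barrier is counted from the complex of the two partners, unless something else is named. The step as a whole comes with a reaction energy that comes to -36.1 kcal/mol in electronic energy between the minima at the two ends of the path at ωB97M-V/def2-TZVP//B3LYP-D3(BJ)/def2-SVP in the gas phase. Partner A needs 19.3 kcal/mol of electronic energy to distort partner A into its transition-state shape at B3LYP-D3(BJ)/def2-SVP in the gas phase. Partner B needs 8.3 kcal/mol of electronic energy to distort partner B into its transition-state shape at B3LYP-D3(BJ)/def2-SVP in the gas phase. Against those costs stands an electronic interaction energy of -16.1 kcal/mol between the two distorted partners at the transition state at B3LYP-D3(BJ)/def2-SVP in the gas phase. The 19.3 kcal/mol of electronic energy to distort partner A, the 8.3 kcal/mol of electronic energy to distort partner B and the electronic interaction energy of -16.1 kcal/mol between them add up to the barrier of 11.5 kcal/mol in electronic energy above the separated molecules at B3LYP-D3(BJ)/def2-SVP in the gas phase. Back on the home convention, the calculation gives a 19.6 kcal/mol barrier in electronic energy above the complex of the two partners at ωB97M-V/def2-TZVP//B3LYP-D3(BJ)/def2-SVP in the gas phase. The blind forecast of 21.0 kcal/mol for the barrier in electronic energy above the complex of the two partners at ωB97M-V/def2-TZVP//B3LYP-D3(BJ)/def2-SVP in the gas phase came out 1.4 kcal/mol too high, which counts as a hit.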